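`N#Cc1c[cH:4][c:2]([CH2:1][N:7]([C:3](COc2cc(F)cc(F)c2C2CC2)=[O:5])[CH2:6]c2nnc(N)o2)cn1`

The rings first: a pyridine carrying a nitrile, an oxadiazole carrying an amino group, and a benzene ring with both fluorines and a cyclopropane on it. The pyridine reaches the amide nitrogen N7 through the methylene C1, and the oxadiazole reaches it through the methylene C6. The benzene ring lies on the acyl side, tied by its ether oxygen to a methylene on the carbonyl carbon C3, with the cyclopropane on the ring carbon beside the one bearing that oxygen. Here it is: `N#Cc1c[cH:4][c:2]([CH2:1][N:7]([C:3](COc2cc(F)cc(F)c2C2CC2)=[O:5])[CH2:6]c2nnc(N)o2)cn1`

The moving part is C3-N7, the bond between the carbonyl carbon and the nitrogen holding both arms. No bond forms or breaks: this is a turn around the bond from carbon to nitrogen of a tertiary amide. Keep an eye on O5, the carbonyl oxygen, and on C1 and C6, the arm atoms bonded to N7. The neural network potential OrbMol v2 supplied the energies and coordinates.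

The forecaster had a note on the starting form, the drawing and the kind of step, and no number. It took C3-N7 as a partial double bond, with the lone pair of N7 delocalized into the carbonyl, and reasoned that turning the axis broke that overlap, leaving N7 pyramidal at the saddle with its lone pair roughly in the carbonyl plane. It began from the usual cost for a simple tertiary amide in the gas phase and then trimmed it, as the heteroarylmethyl arms crowded the planar ground state and the electron-poor pyridine and oxadiazole made N7 a weaker donor. The aryloxy oxygen on the acyl side pushed a little the other way, but it judged that effect small. The rotamers, it thought, differed only in which arm sat beside O5, and with arms this alike the gap had to come from weak contacts. Taking the start as perhaps the better folded conformer, it put the end a touch higher. At the saddle it pictured C3-N7 stretched almost to a single bond.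

Now the calculation. OrbMol v2 was built to copy ωB97M-V in def2-TZVPD. In the form it leaves C1 stands on the side of O5, and in the form it reaches C6 does. How much does the turn cost? Counting starts at the first minimum, in gas-phase electronic energy. The path opens with a climb of 26.1 kcal/mol to the saddle point. A single starting conformer lies behind the barrier. On the barrier the forecaster said 16.5 kcal/mol, which is 9.6 kcal/mol too low. Counted from the start, the final form is 5.9 kcal/mol higher. That leaves a return barrier of 20.2 kcal/mol. The guess for the end minus the start, 0.5 kcal/mol, came out 5.4 kcal/mol too low.

What happens to the axis itself? C3-N7 comes to 1.43 Å in the transition structure, against 1.36 Å in the form it leaves and 1.36 Å in the form it reaches. The guess for the axis at the saddle point, 1.44 Å, came out 0.01 Å too long. Now the torsions: in the form it leaves the torsion angle O5-C3-N7-C1 is about -5°, at the transition state 70°, in the form it reaches about 170°, and in the form it leaves the dihedral angle O5-C3-N7-C6 is about 170°, at the transition state -69°, in the form it reaches about -5°. At the saddle point C1 and C6 straddle the carbonyl plane and lean toward O5. The total of the bond angles around N7 goes from 360° in the form it leaves to about 345° at the saddle point and to 360° in the form it reaches. Watch the pyridine arm next: the group joined through C2-C1 turns as well, and the dihedral angle C4-C2-C1-N7 goes from about -115° through -85° in the transition state to about -45°. A turn about C1-N7 comes with the motion, and the torsion C2-C1-N7-C6 passes from about 85° in the form it leaves to 74° in the transition state and to about 120° in the form it reaches. One last note for the file. Only one of the two paths over the top was followed.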